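Notes on this one, starting from the drawing: `COC(OC)[C:7](=[O:8])[CH2:3][Si:1](C)(C)C>>COC(OC)[C:7]([O:8][Si:1](C)(C)C)=[CH2:3]`. Left side first. The reactant is a ketone, with C7 as its carbonyl carbon and O8 as its carbonyl oxygen. C7 has two carbon neighbours. One is an unlabelled carbon that carries one hydrogen and two methoxy groups: the dimethoxymethyl group. The other is C3, a methylene carbon with two hydrogens, and C3 also holds Si1. Si1 carries three methyl groups, and with them it forms a trimethylsilyl group. Neither side of the arrow has a ring or a formal charge. Both sides contain the same atoms, so the two molecules are isomers. As drawn, from left to right, this step is a 1,3-shift of a silyl group from carbon to oxygen.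

Four labelled atoms take part: Si1, C3, C7 and O8. Four bonds among them change. Si1-C3 breaks, and Si1-O8 forms. C3-C7 rises to a double bond. C7-O8 drops to a single bond. The three methyl groups stay on Si1 throughout, as drawn, and the dimethoxymethyl group stays on C7, with none of its own bonds changing. The two hydrogens on C3 also stay where they are. What is new in the product is a silyl enol ether unit: O8 now bears the trimethylsilyl group and links it to C7, and C3 is a methylene end with its double bond to C7.

Counted from the reactant at its lowest located minimum: electronic energies, gas phase, geometries from B3LYP-D3(BJ)/def2-SVP throughout. This step's barrier reads 37.3 kcal/mol at B3LYP/def2-SVP and 39.0 kcal/mol at B3LYP-D3(BJ)/def2-SVP, a move by +1.7 kcal/mol. Its class, 118 steps computed alike, has a median of +1.0 kcal/mol for that change, with eight of ten from -0.1 kcal/mol to +1.7 kcal/mol: this step lies at the upper edge of that span. For a next step of this class computed alike: add the class's median to the barrier at B3LYP/def2-SVP and allow for 1.1 kcal/mol: in eight of ten or more of these steps the sum lay that near the barrier at B3LYP-D3(BJ)/def2-SVP. For this step too the sum came within the allowance: 38.3 kcal/mol, 0.7 kcal/mol from its barrier at B3LYP-D3(BJ)/def2-SVP; without the median added the miss is 1.7 kcal/mol; this step is one of the 118 steps counted.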